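The forecaster thought of a sigmatropic shift on seeing the structures: a trimethylsilyl group stepping from one ring carbon to its neighbour. The ring has five carbons. In `C[Si:1](C)(C)[C@@H:5]1[CH:2]=[CH:4][CH:6]=[C:9]1F` silicon is bonded to C5, a saturated carbon that also carries a hydrogen. Its neighbour C9 carries the fluorine and a double bond to C6, and the other double bond joins C2 and C4. To reach `C[Si:1](C)(C)[C:9]1(F)[CH:5]=[CH:2][CH:4]=[CH:6]1`, the Si1-C5 bond breaks and the Si1-C9 bond forms. C5-C2 and C6-C4 each rise to a double bond, while C9-C6 and C4-C2 each drop to a single bond. C9 ends up as a saturated carbon that carries both silicon and fluorine. No bond to the three methyl groups changes, and the fluorine stays on C9.

The forecaster reasoned that silicon is large, with long, soft bonds to carbon. It expected the atom to bridge two carbons at once, so the migration should come easily. The forecaster expected the fluorine to pull electron density from C9, and that should make C9 a slightly poorer partner for silicon. That should add a touch to the barrier. The same pull should leave the forming bond a little longer than the breaking one. The forecaster pictured silicon bridging C5 and C9 roughly evenly. Both contacts should be stretched beyond an ordinary silicon-carbon single bond. The forecaster judged the transition state central, since reactant and product should lie close in energy and the breaking and forming distances should be alike.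

How high is the climb? Barriers are counted from the minimum at the reactant end of the path; unless something else is named they are given in electronic energy, in the gas phase, at ωB97M-V/def2-TZVP//B3LYP-D3(BJ)/def2-SVP. The calculation gives a barrier of 18.8 kcal/mol in electronic energy above the minimum at the reactant end of the path at ωB97M-V/def2-TZVP//B3LYP-D3(BJ)/def2-SVP in the gas phase. The blind forecast of 14.0 kcal/mol for the barrier in electronic energy above the minimum at the reactant end of the path at ωB97M-V/def2-TZVP//B3LYP-D3(BJ)/def2-SVP in the gas phase was 4.8 kcal/mol too low. The step as a whole comes with a reaction energy of 8.0 kcal/mol in electronic energy between the minima at the two ends of the path at ωB97M-V/def2-TZVP//B3LYP-D3(BJ)/def2-SVP in the gas phase. At this level, reactant and product lie further apart in energy than the forecaster expected, with the product higher.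

Now the top of the climb itself, where silicon stands between the two ring carbons. The optimised transition state has a single imaginary frequency of 323i cm-1, and that mode is the motion of silicon across the ring edge. Of the stretching of the two forming and breaking bonds in the imaginary mode, Si1-C5 makes up 53%, and of the stretching of the two forming and breaking bonds in the imaginary mode, Si1-C9 makes up 47%.

Take the C5 side of silicon. The reactant has Si1-C5 at 1.94 Å at the reactant end of the path, and the transition state has Si1-C5 at 2.26 Å at the transition state. The forecast of 2.24 Å for Si1-C5 was 0.02 Å too short, which counts as a hit.

Then the C9 side. The product has Si1-C9 at 1.97 Å at the product end of the path, and the transition state has Si1-C9 at 2.22 Å at the transition state. The forecast of 2.32 Å for Si1-C9 was 0.10 Å too long, which counts as a hit. Side by side, Si1-C9 at the transition state, 2.22 Å, is shorter than Si1-C5, 2.26 Å.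

Distances are one measure of the bridge, and bonding is another. For that second measure, the charges are IAO charges and the bond orders are of Wiberg's kind, in the IAO basis, at B3LYP-D3(BJ)/def2-SVP. The two contacts to silicon carry an Si1-C5 bond order of 0.35 at the transition state and an Si1-C9 bond order of 0.37. Around the ring, one pair of bonds shows a C5-C2 bond order of 1.35 and a C6-C4 bond order of 1.43. The other pair shows a C9-C6 bond order of 1.31 and a C4-C2 bond order of 1.44.

The two carbons that trade silicon can also be followed by their charges. For the carbon being left, the reactant has C5 with a charge of -0.39 e at the reactant end of the path, and the transition state has C5 with a charge of -0.26 e at the transition state. For the carbon receiving silicon, the reactant has C9 with a charge of 0.28 e at the reactant end of the path, and the transition state has C9 with a charge of 0.19 e at the transition state.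

What remains is the shape of the whole event. Along the path the bonds change in one stage, and along the path Si1-C5 and Si1-C9 change together. How far have the two bonds to silicon come at the top? Si1-C9 has covered 50% of the way to its product bond order at the transition state, and Si1-C5 has covered 56% of the way to its product bond order. The two forming and breaking bonds have made 53% of their change in bond order on average. The blind forecast that the transition state would be central holds: the transition state is central.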